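What bonds change in the step `O[C:6](O)=[CH:5][C:7](=[O:2])[OH:3]>>O[C:6](O)([OH:3])[CH:5]=[C:7]=[O:2]`, and how high is its barrier in two kinds of calculation? In the reactant, C6 bears two hydroxyl groups and a double bond to C5; C5 bears one hydrogen and links C6 to C7; C7 is the carbon of a carboxylic acid group, with carbonyl oxygen O2 and hydroxyl oxygen O3. What changes in this step is this: a carbon-oxygen bond forms, a carbon-oxygen bond breaks, a carbon-carbon single bond becomes a double bond and a carbon-carbon double bond becomes a single bond; the class of this step holds steps that start from one molecule, taken from two public data sets and computed anew, that share one pattern of such changes with it. The class takes in which changing bonds share an atom and leaves out all else in a structure; in size the members go up to 10 non-hydrogen atoms. The reactant holds three carbons and four oxygens, with no ring and no formal charge. C6 and C7 are each bonded to oxygen and each attached to C5, which bears the one carbon-hydrogen bond of the molecule. The hydroxyl group of O3 passes from C7 to C6, across C5. The C6-O3 bond forms and the O3-C7 bond breaks. C6-C5 drops to a single bond, and C5-C7 rises to a double bond. At the saddle point C6, C5, C7 and O3 form a ring of four atoms, and O2 lies outside it. The product is a ketene: C7 now bears only C5 and O2, each by a double bond, and C6 bears three hydroxyl groups. On geometries from B3LYP-D3(BJ)/def2-SVP throughout: electronic energies in the gas phase, with barriers from the minimum at the reactant end of the path. 47.2 kcal/mol at B3LYP-D3(BJ)/def2-SVP, 46.4 kcal/mol at ωB97M-V/def2-TZVP: this step's barrier moves by -0.8 kcal/mol between the two. Of its class 302 steps are computed alike: for them that move has a median of +0.7 kcal/mol, and eight of ten lie between -1.5 kcal/mol and +4.4 kcal/mol: this step lies inside that span. A median move of +0.7 kcal/mol against an allowance of 3.7 kcal/mol: on a next step of this class computed alike the median settles little; the barrier at B3LYP-D3(BJ)/def2-SVP with the median added came within that allowance of the barrier at ωB97M-V/def2-TZVP in eight of ten or more of these steps. This step's own barriers, 47.2 kcal/mol at B3LYP-D3(BJ)/def2-SVP and 46.4 kcal/mol at ωB97M-V/def2-TZVP, differ by 0.8 kcal/mol; adding the median gives 47.9 kcal/mol and leaves 1.5 kcal/mol: within the allowance; for this one step adding the median widens the miss. This step belongs to the 302 steps counted.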